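`COC(=O)C[C@@:9]1(C(F)(F)F)[CH2:5][C:3](=O)[O:2]1`

C9 carries a trifluoromethyl group and a methylene that leads on to a methyl ester group, and it is also bonded to the ring oxygen O2 and to the ring methylene C5. C5 bears two hydrogens and links C9 to C3, a carbonyl carbon that closes the four-membered ring through O2. The ring atoms are thus C9, C5, C3 and O2, and the ester group stands outside the ring, attached through its methylene to C9. The step as drawn is `COC(=O)C[C@@:9]1(C(F)(F)F)[CH2:5][C:3](=O)[O:2]1>>COC(=O)C[C:9](C(F)(F)F)=[CH2:5].O=[C:3]=[O:2]`.

The step drawn here, read from left to right, is a loss of carbon dioxide from a beta-lactone ([2+2] cycloreversion to an alkene).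

Reading across the two sides, C5-C3 breaks and C9-O2 breaks. C5-C9 rises to a double bond, the alkene of the product, and O2-C3 rises to a double bond in carbon dioxide. So C3 leaves with both its oxygens, while C5 stays with C9.

The saddle point of this step and the minima on both sides were optimised at B3LYP-D3(BJ)/def2-SVP. The levels B3LYP-D3(BJ)/def2-TZVP and ωB97X-D/def2-TZVP enter as single points on those geometries. What does each of these two levels do to the barrier? How high is the barrier at each of the three? And what reaction energy does each of them give?

A barrier needs a starting point and a level. Barriers are counted from the reactant at its lowest located minimum; unless something else is named they are given in electronic energy, in the gas phase, at B3LYP-D3(BJ)/def2-SVP. Take the level that changes the basis set alone. Set against B3LYP-D3(BJ)/def2-SVP, B3LYP-D3(BJ)/def2-TZVP//B3LYP-D3(BJ)/def2-SVP lowers the barrier, counted from the reactant at its lowest located minimum, by 2.5 kcal/mol, both in electronic energy in the gas phase. Take next the level that changes both the functional and the basis set. Set against B3LYP-D3(BJ)/def2-SVP, ωB97X-D/def2-TZVP//B3LYP-D3(BJ)/def2-SVP raises the barrier, counted from the reactant at its lowest located minimum, by 5.2 kcal/mol, both in electronic energy in the gas phase.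

With the shifts told, the barriers themselves come next. On the geometries optimised at B3LYP-D3(BJ)/def2-SVP, the saddle point's and those of the minima on both sides, the barrier in electronic energy above the reactant at its lowest located minimum in the gas phase comes to 41.3 kcal/mol at B3LYP-D3(BJ)/def2-SVP, 38.8 kcal/mol at B3LYP-D3(BJ)/def2-TZVP and 46.5 kcal/mol at ωB97X-D/def2-TZVP.

The last question concerns the two sides of the step: the lactone on the left, the alkene and carbon dioxide on the right. The first of the three levels gives a reaction energy in electronic energy between the separate, relaxed molecules of the two sides at B3LYP-D3(BJ)/def2-SVP in the gas phase that comes to -7.5 kcal/mol. The second gives a reaction energy in electronic energy between the separate, relaxed molecules of the two sides at B3LYP-D3(BJ)/def2-TZVP//B3LYP-D3(BJ)/def2-SVP in the gas phase that comes to -14.5 kcal/mol. The third gives a reaction energy in electronic energy between the separate, relaxed molecules of the two sides at ωB97X-D/def2-TZVP//B3LYP-D3(BJ)/def2-SVP in the gas phase that comes to -9.9 kcal/mol.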